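`CCC(=O)[N-:9][N+:4](C)=[CH2:3].C[C:7]#[C:5]CO`

What becomes of the bonds C3-C7, N9-C5, C3-N4 and C7-C5 in the step `CCC(=O)[N-:9][N+:4](C)=[CH2:3].C[C:7]#[C:5]CO>>CCC(=O)[N:9]1[N:4](C)[CH2:3][C:7](C)=[C:5]1CO`? As drawn, from left to right, this step is a 1,3-dipolar cycloaddition of an azomethine imine to an alkyne. C3-C7 and N9-C5 have to be made, and both are new on the product side; no link between two atoms is gone. C3-N4 drops to a single bond, and C7-C5 drops from a triple to a double bond. The first partner, `[CH2:3]=[N+:4](C)[N-:9]C(=O)CC`, is a chain of C3, N4 and N9. C3 is a methylene end with two hydrogens, doubly bonded to N4, and N4 carries a methyl group and the formal positive charge. N9, bonded to N4, carries the formal negative charge and a propanoyl group. The second partner, `C[C:7]#[C:5]CO`, is an alkyne: C7 bears a methyl group and C5 bears a hydroxymethyl group, and neither carbon has a hydrogen of its own. The product, `CCC(=O)[N:9]1[C:5](CO)=[C:7](C)[CH2:3][N:4]1C`, is a neutral molecule built on a five-membered ring of N9, N4, C3, C7 and C5. Its two nitrogens are neighbours in the ring, and neither of them has a formal charge. By reaction energy is meant the difference between the separate, relaxed molecules of the two sides; only the level of the energy changes: the geometries are those of B3LYP-D3(BJ)/def2-SVP; electronic energies in the gas phase are used throughout. From B3LYP/def2-SVP to B3LYP-D3(BJ)/def2-SVP this step's reaction energy goes from -59.9 kcal/mol to -69.8 kcal/mol, a shift of -9.9 kcal/mol. Within the class, over 137 counted steps, the shift has its median at -7.9 kcal/mol; -9.4 kcal/mol to -6.8 kcal/mol holds eight of ten; among those counted, this step lies under that span. On a further step of the class, the reaction energy at B3LYP-D3(BJ)/def2-SVP is estimated as the one at B3LYP/def2-SVP less 7.9 kcal/mol, allowing 1.5 kcal/mol, that span's farthest reach from its median; it is the shift's spread that the margin measures: how near either level comes to the true value is another matter. For this step the rule yields -59.9 kcal/mol less 7.9 kcal/mol, that is -67.8 kcal/mol, against -69.8 kcal/mol at B3LYP-D3(BJ)/def2-SVP; the difference, 2.0 kcal/mol, is outside the margin.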